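`C/[N:6]=[N+:8](\C)[N-:1]c1ccccc1.Br[C:2]#[CH:3]>>C[N:6]1[N:8](C)[N:1](c2ccccc2)[CH:3]=[C:2]1Br`

`CN(C)C(=O)[N-:1]/[N+:8](C)=[N:6]/C.Br[C:2]#[CH:3]>>CN(C)C(=O)[N:1]1[N:8](C)[N:6](C)[C:2](Br)=[CH:3]1`

The pair shown is made of two reactions of a single class: each time, from left to right as drawn, a 1,3-dipolar cycloaddition of an azimine to an alkyne.

Both reactions use the same alkyne, with bromine on C2 and hydrogen on C3, and the same chain of three nitrogens, N6, N8 and N1 in a row, with a methyl group on N6 and another on N8. On the left-hand side of the phenyl member and of the dimethylcarbamoyl member stand two separate molecules, the azimine and the alkyne. On the right-hand side of each stands one molecule, built on a ring of five atoms: N1, N8, N6, C2 and C3. The ring is closed by two new bonds, N6-C2 and N1-C3. N6-N8 drops to a single bond, and C2-C3, a triple bond on the left, is a double bond on the right. The plus charge on N8 and the minus charge on N1 are gone. The one group that changes is the one on N1: the phenyl member has a phenyl group there, bonded through a ring carbon, and the dimethylcarbamoyl member has a dimethylcarbamoyl group, bonded through its carbonyl carbon. On both sides the group sits directly on N1, an atom that takes a new bond, and on the right it hangs off the ring.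

Only the level changes; the reaction energies stay electronic and in the gas phase; at neither level is a structure relaxed again: reactants and products stand as optimised at B3LYP-D3(BJ)/def2-SVP; lower means more negative or less positive, and a lower member is named only where the two differ by more than 1.0 kcal/mol; a reaction energy is, for both members, the difference between the separate, relaxed molecules of the two sides, left-hand side subtracted from right-hand side.

The phenyl member has a reaction energy of -67.8 kcal/mol at M06-2X/def2-TZVP, the dimethylcarbamoyl member one of -60.1 kcal/mol; the phenyl member's reaction energy is the lower of the two, by 7.7 kcal/mol.

At ωB97M-V/def2-TZVP the phenyl member shows a reaction energy of -71.1 kcal/mol, the dimethylcarbamoyl member one of -63.5 kcal/mol; the phenyl member's reaction energy is the lower of the two, by 7.6 kcal/mol.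

The dimethylcarbamoyl member's reaction energy less the phenyl member's equals the energy of an exchange on paper, in which the dimethylcarbamoyl member's reaction runs forwards and the phenyl member's backwards.

From M06-2X/def2-TZVP to ωB97M-V/def2-TZVP, -3.3 kcal/mol is the shift of the phenyl member's reaction energy and -3.4 kcal/mol that of the dimethylcarbamoyl member's: the difference goes from +7.7 kcal/mol to +7.6 kcal/mol, a change of 0.1 kcal/mol.

The count for this class covers 590 pairs built from 390 reactions: one reaction energy shifts by 2.8 kcal/mol and a pair's difference by 0.3 kcal/mol (median sizes); in eight pairs out of ten the difference changes by 0.7 kcal/mol at most; a lower member can be named at M06-2X/def2-TZVP in 488 pairs: at ωB97M-V/def2-TZVP the same member is lower in 459, the other in none, and the call is too close in 29; the pairs counted for the class include this pair.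

For one more pair from the class, the difference at ωB97M-V/def2-TZVP can be put equal to the one at M06-2X/def2-TZVP, a rule that is off by 0.7 kcal/mol or less eight times out of ten; the lower member stays the lower in 459 of 488 pairs that can be ranked; one reaction energy alone shifts by 2.8 kcal/mol in the median, at least double the 0.3 kcal/mol of a difference; the 0.7 kcal/mol reflects how the differences scatter, not how accurate either level is.

Held against that rule, this pair's difference changes by 0.1 kcal/mol, within the rule's 0.7 kcal/mol; and the phenyl member keeps the lower reaction energy from M06-2X/def2-TZVP to ωB97M-V/def2-TZVP.

How often such an estimate holds was counted on some computed cases of the class; for further cases it may hold less often.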